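Which bonds have to be made and broken in `COC(=O)C[C@H](C)[CH:8]=[O+:1][BH-:3](C)C>>COC(=O)C[C@H](C)[CH2:8][O:1][B:3](C)C`?

H3-C8 has to form and B3-H3 has to break. As drawn, from left to right, this step is a hydride shift from boron to carbon in the Lewis adduct of a borane and a carbonyl compound.

The reactant is that adduct. O1 is the carbonyl oxygen, joined by a double bond to C8 and by a single bond to B3. The formal charges stand on these atoms, plus on O1 and minus on B3. Besides O1, B3 carries H3 and two methyl groups, which gives it four bonds. C8 carries one hydrogen of its own, and its remaining bond goes to a chain carbon that bears a methyl group and a hydrogen. That carbon is joined through a methylene group to the methyl ester group. In the product, H3 has passed from B3 to C8. C8 now bears two hydrogens, and C8-O1 drops to a single bond. The product has a neutral O1 and a neutral B3 with three bonds, to O1 and the two methyl groups.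

A solvent model enters by single points alone, on the geometries optimised in the gas phase; barriers are told in electronic energy, at B3LYP-D3(BJ)/def2-SVP; barriers are heights above the reactant at its lowest located minimum. This step's barrier is 14.3 kcal/mol in the gas phase and 14.6 kcal/mol in a conductor-like polarizable continuum model of toluene, and the shift is +0.3 kcal/mol. Taking the 257 counted steps of the class together, a median shift of +1.5 kcal/mol is found, and a span of +1.1 kcal/mol to +1.9 kcal/mol for eight of ten; this step, itself counted, lies below that span. Should a further step of the class come up, add 1.5 kcal/mol to its barrier in the gas phase to estimate the one in the conductor-like model of toluene; the margin on that is 0.4 kcal/mol (so far does the span reach from its median); that margin is on the change of medium alone. For the step at hand, 14.3 kcal/mol plus 1.5 kcal/mol gives 15.8 kcal/mol; the calculation in the conductor-like model of toluene gives 14.6 kcal/mol, and that leaves 1.2 kcal/mol, outside the margin; the barrier in the gas phase, left as it is, lies 0.3 kcal/mol from the value computed in the conductor-like model of toluene: nearer than the rule's estimate.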